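At first sight the forecaster thought the two molecules badly matched. They meet in this step: `CS(=O)(=O)[C:8]([CH:7]=[CH2:3])=[CH2:1].CCOC(=O)[C:4]#[CH:6]>>CCOC(=O)[C:4]1=[CH:6][CH2:1][C:8](S(C)(=O)=O)=[CH:7][CH2:3]1`.

The step drawn here, read from left to right, is a Diels-Alder reaction with an alkyne as the dienophile.

Turning an acyl group about its bond to the alkyne carbon can give more than one saddle point, and only one of them is given here, so its barrier is not shown to be the lowest; in a check of twelve reactions of ester and ketone alkynes (b3lyp-d3bj with def2-svp, three starts each, one group turned) two or three were found, the next about as high as the lowest on ten.

What is drawn? Partner A is `[CH2:3]=[CH:7][C:8](=[CH2:1])S(C)(=O)=O`, which bears C1, C3, C7 and C8, and partner B is `[CH:6]#[C:4]C(=O)OCC`, which bears C4 and C6. The methylsulfonyl group stands on C8 of partner A, between C1 and C7. The ester group stands on C4 of partner B, and C6 carries a hydrogen. C3-C4 and C1-C6 form, so two new bonds close a ring of six carbon atoms in the product. C7-C8 rises to a double bond. C3-C7 drops to a single bond, C8-C1 drops to a single bond, and C4-C6 drops from a triple to a double bond.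

How high should the climb be? The forecaster reasoned that the sulfonyl group would pull electron density out of the diene. It reasoned that the ester would make the alkyne an acceptor. Two electron-poor partners should give a weaker frontier-orbital interaction than a donor-acceptor pair. The forecaster judged that an alkyne should also be a poorer partner than the corresponding alkene. It expected a barrier noticeably above that of an unsubstituted diene with the same alkyne.

Which new bond should be the shorter at the transition state? The forecaster reasoned that the ester would polarise the triple bond and make C6 the more electrophilic end. The diene end C1 should be the one to reach for C6, so C1-C6 should be the shorter and C3-C4 should be the longer. It expected only a moderate difference between the two lengths, since neither substituent is a strong donor.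

And where should the transition state lie along the path? The forecaster expected it to sit midway, resembling neither the reactants nor the product.

What does the path look like, and how long are the new bonds at its saddle point? The path runs in one stage. The optimised saddle point has C3-C4 at 2.48 Å at the transition state. The forecast of 2.32 Å for C3-C4 turned out 0.16 Å too short. On the other side of the ring the calculation puts C1-C6 at 2.13 Å. The forecast of 2.15 Å for C1-C6 turned out 0.02 Å too long, which counts as a hit. The finished ring has C3-C4 at 1.51 Å at the product end of the path and C1-C6 at 1.50 Å.

Now the energies. Unless the sentence names something else, read every energy as electronic energy at ωB97M-V/def2-TZVP on geometries from B3LYP-D3(BJ)/def2-SVP in the gas phase and every barrier as measured from the separated molecules. The whole step comes to a reaction energy of -74.4 kcal/mol at ωB97M-V/def2-TZVP//B3LYP-D3(BJ)/def2-SVP in the gas phase, in electronic energy, between the separate, relaxed molecules of the two sides. And the climb to the saddle point? In the calculation, with the saddle point and the minima on both sides kept as optimised at B3LYP-D3(BJ)/def2-SVP, the barrier in electronic energy above the separated molecules in the gas phase comes to 9.5 kcal/mol at B3LYP-D3(BJ)/def2-SVP, 16.9 kcal/mol at B3LYP/6-31G(d), 13.7 kcal/mol at M06-2X/6-311+G(d,p), 14.6 kcal/mol at ωB97X-D/6-311+G(d,p) and 15.1 kcal/mol at ωB97M-V/def2-TZVP. The blind forecast of 25.0 kcal/mol for the barrier in electronic energy above the separated molecules at ωB97M-V/def2-TZVP//B3LYP-D3(BJ)/def2-SVP in the gas phase turned out 9.9 kcal/mol too high.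

What does the climb spend on each partner? The 14.2 kcal/mol of electronic energy to distort partner A, the 10.1 kcal/mol of electronic energy to distort partner B and the electronic interaction energy of -14.8 kcal/mol between them add up to the barrier of 9.5 kcal/mol in electronic energy above the separated molecules at B3LYP-D3(BJ)/def2-SVP in the gas phase. And a solvent around the partners? Going from the gas phase to the SMD (solvation model based on density) continuum model of acetonitrile at B3LYP-D3(BJ)/def2-SVP, in electronic energy, moves the barrier, counted from the separated molecules, by 1.0 kcal/mol: the two values count as about the same.

How far has the step come at the saddle point? By bond order is meant the Wiberg bond order in the IAO basis, by charge the IAO charge, at B3LYP-D3(BJ)/def2-SVP. The new bonds stand at a bond order of 0.21 for C3-C4 at the transition state and a bond order of 0.37 for C1-C6. Within partner A the calculation has a bond order of 1.29 for C7-C8, a bond order of 1.63 for C3-C7 and a bond order of 1.50 for C8-C1. Within partner B it has a bond order of 2.48 for C4-C6. Measured against the whole path, C3-C4 stands at 21% of its change in bond order, and C1-C6 stands at 35% of its change in bond order. The two forming bonds have made 28% of their change in bond order on average. The blind forecast that the transition state would be central does not hold: the saddle point is early.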